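The question is how high the barrier of the step `C/N=C/O[CH2:7][CH2:3][OH:9]>>C/N=C/O[CH2:7][CH:3]=[O:9].[H][H]` stands and what its transition state looks like.

The forecaster could see the structures, the bonds that change, the level and the medium; it could see no number of the calculation. In the reactant, O9 carries H9, C3 carries O9 and H3, and C7 carries H7 and the oxygen of the chain. Two bonds form, H7-H9 and C7-H3, and three break, C7-H7, C3-H3 and O9-H9, while C3-O9 rises to a double bond. H3 passes from C3 to C7, and H7 and H9 leave as a hydrogen molecule. C3 ends as a carbonyl carbon. At the transition state the reacting atoms form a ring of six atoms.

The forecaster reasoned that several strong sigma bonds would have to break in one cyclic arrangement before the carbonyl pi bond and the new bond between the hydrogens could form. It reasoned that the oxygen on C7 would help only slightly as H7 departs. The forecaster concluded with a figure for the barrier. The forecaster argued that the step should be endothermic, since a hydrogen molecule and a carbonyl would come from strong sigma bonds. The forecaster concluded that the transition state would lie on the product side and would be late. The forecaster pictured H7-H9 still stretched and H3 bridging the two carbons, with a length guessed for each of the two new bonds.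

Energies here follow one convention: barriers are counted from the minimum at the reactant end of the path; unless something else is named they are given in electronic energy, in the gas phase, at M06-2X/def2-TZVP//B3LYP-D3(BJ)/def2-SVP. The calculation gives a 99.2 kcal/mol barrier in electronic energy above the minimum at the reactant end of the path at M06-2X/def2-TZVP//B3LYP-D3(BJ)/def2-SVP in the gas phase. The blind forecast of 98.0 kcal/mol for the barrier in electronic energy above the minimum at the reactant end of the path at M06-2X/def2-TZVP//B3LYP-D3(BJ)/def2-SVP in the gas phase came out 1.2 kcal/mol too low, which counts as a hit. The same path closes with a 25.8 kcal/mol reaction energy in electronic energy between the minima at the two ends of the path at M06-2X/def2-TZVP//B3LYP-D3(BJ)/def2-SVP in the gas phase.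

Turning to the geometry of the new bonds, the optimised structure has an H7-H9 distance of 0.84 Å at the transition state, against an H7-H9 distance of 0.76 Å at the product end of the path. The blind forecast of 1.00 Å for H7-H9 at the transition state came out 0.16 Å too long. The other new bond appears in the saddle point with a C7-H3 distance of 1.77 Å, against a C7-H3 distance of 1.11 Å at the product end of the path. The blind forecast of 1.30 Å for C7-H3 at the transition state came out 0.47 Å too short. The bonds that break start from a C7-H7 distance of 1.10 Å at the reactant end of the path, a C3-H3 distance of 1.10 Å and an O9-H9 distance of 0.97 Å. At the saddle point they stand at a C7-H7 distance of 2.11 Å at the transition state, a C3-H3 distance of 1.18 Å and an O9-H9 distance of 1.60 Å.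

Bond orders and charges also need a convention: the bond orders are of Wiberg's kind, in the IAO basis and the charges are IAO charges, at B3LYP-D3(BJ)/def2-SVP. At the carbonyl end, the calculation assigns a charge of -0.03 e on C3 at the reactant end of the path and a charge of 0.04 e on C3 at the transition state. Its oxygen partner has a charge of -0.53 e on O9 at the reactant end of the path and a charge of -0.56 e on O9 at the transition state. The carbon-oxygen bond itself shows a bond order of 1.27 for C3-O9.

Now the progress of each bond. H7-H9 has covered 77% of the way to its product bond order, and C7-H3 has covered 19% of the way to its product bond order. C7-H7 has covered 85% of the way to its product bond order, and C3-H3 has covered 25% of the way to its product bond order. O9-H9 has covered 79% of the way to its product bond order. On average the several forming and breaking bonds stand at 57% of their change in bond order, with a synchronicity of 0.69 at the transition state. The path has a single stage, and along the path C3-H3 lags behind O9-H9.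

As for the position of the saddle point on the path, the blind forecast that the transition state would be late does not hold: this is a central transition state.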